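What does it take for this six-membered ring to give up sulfur dioxide, and how high is the barrier on the endo path and on the exo path?

Start with the drawing, `O=[S@:4]1[CH2:3][C:8](c2c(F)c(F)c(F)c(F)c2F)=[CH:2][CH2:6][O:5]1`, and walk round the ring. S4 carries one oxygen outside the ring and has two ring neighbours, the methylene carbon C3 and the ring oxygen O5. O5 is bonded in turn to a second methylene carbon, C6. C6 is joined to C2, a carbon with one hydrogen, and C2 is double-bonded to C8. C8 bears the pentafluorophenyl group and is bonded to C3, which completes the ring. That gives six ring atoms, with sulfur and one oxygen in the ring and four carbons making up the rest.

Now look across the arrow. The products are sulfur dioxide, `O=[S:4]=[O:5]`, and the diene `[CH2:6]=[CH:2][C:8](=[CH2:3])c1c(F)c(F)c(F)c(F)c1F`. To reach them, C3-S4 breaks and C6-O5 breaks. C3-C8 rises to a double bond, C2-C6 rises to a double bond and C8-C2 drops to a single bond. O5-S4 rises to a double bond, and S4 departs with its two oxygens. C8, still holding the pentafluorophenyl group, becomes an inner carbon of the diene.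

Where, then, is the fork? It does not lie in the bonds: both paths run from the same reactant to the same products and change the same six bonds. The paths differ by name, endo for one transition state and exo for the other, and in each the reacting atoms form a ring of six atoms.

Before any number, here is what a forecaster expected from the structures alone. The forecaster reasoned that the endo arrangement should be the better one for sulfur dioxide leaving a diene. It thought that the lone pairs and the sulfur-oxygen pi system of the departing fragment would overlap with the pi system developing across C8 and C2. The forecaster argued that the exo arrangement would lose that contact and would push the oxygen outside the ring toward the hydrogens on C3 and C6. The forecaster thought that the electron-withdrawing pentafluorophenyl group on C8 would make the contact more attractive. The forecaster expected that the endo path would have the lower barrier, and it guessed a size for the gap.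

For the barriers, the level is ωB97M-V/def2-TZVP//B3LYP-D3(BJ)/def2-SVP in the gas phase and the energies are given in electronic energy, unless something else is named; a barrier is counted from the reactant at its lowest located minimum. The blind forecast that the endo path would have the lower barrier holds: the barrier in electronic energy above the reactant at its lowest located minimum at ωB97M-V/def2-TZVP//B3LYP-D3(BJ)/def2-SVP in the gas phase on the endo path, 25.7 kcal/mol, is lower than that on the exo path, 26.9 kcal/mol. On the size of the gap, the blind forecast of 2.0 kcal/mol for the gap by which the endo path would lie below the other, both barriers taken in electronic energy above the reactant at its lowest located minimum at ωB97M-V/def2-TZVP//B3LYP-D3(BJ)/def2-SVP in the gas phase, came out 0.8 kcal/mol too large, which counts as a hit.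

Written as a plain difference between the two saddle points, the barrier in electronic energy above the reactant at its lowest located minimum at ωB97M-V/def2-TZVP//B3LYP-D3(BJ)/def2-SVP in the gas phase of the endo path lies 1.2 kcal/mol below that of the exo path. The endo path is favoured over the exo path, of the paths computed.

The same two saddle points can also be looked at another way: the barrier in electronic energy above the reactant at its lowest located minimum at B3LYP-D3(BJ)/def2-SVP in the gas phase on the exo path, 22.1 kcal/mol, and that on the endo path, 21.1 kcal/mol, are about the same.

Next comes the far end of the path, with sulfur dioxide and the diene apart: the reaction energy in electronic energy between the separate, relaxed molecules of the two sides at ωB97M-V/def2-TZVP//B3LYP-D3(BJ)/def2-SVP in the gas phase on the exo path, 9.3 kcal/mol, and that on the endo path, 9.3 kcal/mol, are about the same.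

That leaves the saddle points themselves. By bond order is meant the Wiberg bond order in the IAO basis, at B3LYP-D3(BJ)/def2-SVP. Where on the path do they stand? The transition state is central in both paths. And what of the two breaking bonds at those points? The two paths are about the same in the mean share of their change in bond order that the two breaking bonds have made, the share of its change in bond order that C3-S4 has made, the share of its change in bond order that C6-O5 has made and the synchronicity, all at the transition state.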